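`[H]/[O+:9]=[C-:8]/[C:6](=C)[C:4](C)(C)C`

Look at the ring of three atoms in which the bonds change at the saddle point: C4, C6 and C8. Here is the whole step, with labels on the reacting atoms: `[H]/[O+:9]=[C-:8]/[C:6](=C)[C:4](C)(C)C>>C=[C:6]=[C:8]([OH:9])[C:4](C)(C)C`.

What do the drawn structures tell you? In the reactant `[H]/[O+:9]=[C-:8]/[C:6](=C)[C:4](C)(C)C` the quaternary carbon C4, which carries three methyl groups, is bonded to C6. C6 also holds a methylene end and is bonded to C8. C8 is drawn with a negative formal charge, and its neighbour O9, which bears a hydrogen, with a positive one. In the product `C=[C:6]=[C:8]([OH:9])[C:4](C)(C)C` both formal charges are gone, and C4 now stands on C8.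

Which bonds must change? C4-C8 forms. C4-C6 breaks. C8-O9 drops to a single bond. C8-C6 rises to a double bond. The group of four carbons moves from one carbon to its neighbour, and these three carbons are the ring you began with.

Now you need an energy, and an energy needs a convention. In what follows, energies are given in electronic energy at B3LYP-D3(BJ)/def2-SVP in the gas phase, unless something else is named, and a barrier is counted from the minimum at the reactant end of the path. The saddle point and the minima on both sides of it were optimised at B3LYP-D3(BJ)/def2-SVP; every other level is a single point on those geometries.

How high is the climb, and where does the path end? For the shift of C4 the calculation gives a barrier of 39.1 kcal/mol in electronic energy above the minimum at the reactant end of the path at B3LYP-D3(BJ)/def2-SVP in the gas phase. For the way from reactant to product it gives a reaction energy in electronic energy between the minima at the two ends of the path at B3LYP-D3(BJ)/def2-SVP in the gas phase that comes to -28.8 kcal/mol.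

What happens to these two numbers when you change the level? Take the level with the same basis set next. There the calculation gives a barrier of 39.3 kcal/mol in electronic energy above the minimum at the reactant end of the path at B3LYP/def2-SVP//B3LYP-D3(BJ)/def2-SVP in the gas phase. As for the shift, set against B3LYP-D3(BJ)/def2-SVP, B3LYP/def2-SVP//B3LYP-D3(BJ)/def2-SVP moves the barrier, counted from the minimum at the reactant end of the path, by 0.1 kcal/mol, which counts as about the same, both in electronic energy in the gas phase. Beside it stands a reaction energy in electronic energy between the minima at the two ends of the path at B3LYP/def2-SVP//B3LYP-D3(BJ)/def2-SVP in the gas phase that comes to -29.6 kcal/mol.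

And the third level? Here the calculation gives a barrier of 38.8 kcal/mol in electronic energy above the minimum at the reactant end of the path at M06-2X/def2-TZVP//B3LYP-D3(BJ)/def2-SVP in the gas phase. With it comes a reaction energy in electronic energy between the minima at the two ends of the path at M06-2X/def2-TZVP//B3LYP-D3(BJ)/def2-SVP in the gas phase that comes to -29.3 kcal/mol. As for the shift in the barrier, set against B3LYP-D3(BJ)/def2-SVP, M06-2X/def2-TZVP//B3LYP-D3(BJ)/def2-SVP moves the barrier, counted from the minimum at the reactant end of the path, by 0.3 kcal/mol, which counts as about the same, both in electronic energy in the gas phase.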